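What has to happen to the bonds in `CNC(=O)[CH2:3][CH2:8][S@@:6](C)=[O:5]>>CNC(=O)[CH:3]=[CH2:8].C[S:6][OH:5]`, and what do I allow for when I compare this step's barrier between two kinds of calculation?

H3-O5 has to be made, and H3-C3 and C8-S6 have to be broken. The step drawn here, read from left to right, is a sulfoxide syn elimination.

Take the reactant, `CNC(=O)[CH2:3][CH2:8][S@@:6](C)=[O:5]`, along its chain. It is an open chain with no ring. At one end stands an amide group whose nitrogen carries a methyl group and one hydrogen. The carbonyl carbon of that amide is bonded to C3, a methylene carbon that carries H3 and one further hydrogen. C3 is bonded to C8, a second methylene carbon, and C8 is bonded to S6. S6 is the sulfoxide sulfur: it carries a methyl group, it carries O5 by a double bond as drawn, and its configuration is defined in the drawing. Read along the reacting atoms, the connections run from H3 to C3, then to C8, then to S6, then to O5.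

The step as drawn takes H3 off C3 and places it on O5, and C8 parts from S6 in the same step. The amide group and both methyl groups stay as they are. Two molecules come out. In `[CH2:8]=[CH:3]C(=O)NC`, C3-C8 rises to a double bond: C8 is now a methylene end, and C3 carries one hydrogen and the carbonyl carbon. In `C[S:6][OH:5]`, S6-O5 drops to a single bond: S6 bears the methyl group and O5, and O5 bears the former H3.

The geometries come from B3LYP-D3(BJ)/def2-SVP; the barriers, electronic energies in the gas phase, count from the reactant at its lowest located minimum. This step's barrier reads 26.7 kcal/mol at B3LYP-D3(BJ)/def2-SVP and 32.5 kcal/mol at B3LYP-D3(BJ)/def2-TZVP, a move by +5.8 kcal/mol. That move has a median of +6.5 kcal/mol in its class (60 steps computed alike) and runs from +5.7 kcal/mol to +7.4 kcal/mol in eight of ten: this step lies inside that span. Add the class's median to a barrier at B3LYP-D3(BJ)/def2-SVP: in eight of ten or more of these steps the sum lay within 0.9 kcal/mol of the barrier at B3LYP-D3(BJ)/def2-TZVP; on a next step of the class allow for as much. For this step the sum is 33.2 kcal/mol and the barrier at B3LYP-D3(BJ)/def2-TZVP 32.5 kcal/mol: 0.7 kcal/mol apart, within the allowance; with nothing added the two barriers lie 5.8 kcal/mol apart; this step is one of the 60 steps counted.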